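I start with what the forecaster could see. It had the two drawn molecules, the list of bonds that change, the method and the medium. It had no energy, no distance and no bond order from any calculation. I keep that line sharp.

The structures come before anything else. Partner A is `[CH2:6]=[CH:2]/[CH:4]=[CH:3]/Br`, which bears C2, C3, C4 and C6, and partner B is `N#C/[CH:5]=[CH:7]/Cl`, which bears C5 and C7. The whole step is `Br/[CH:3]=[CH:4]/[CH:2]=[CH2:6].N#C/[CH:5]=[CH:7]/Cl>>N#C[C@@H:5]1[C@H:3](Br)[CH:4]=[CH:2][CH2:6][C@H:7]1Cl`. I read the bonds off the drawing. C6-C7 forms. C3-C5 forms. C2-C4 rises to a double bond. C6-C2 drops to a single bond. C4-C3 drops to a single bond, and C7-C5 drops to a single bond as well. The product `N#C[C@@H:5]1[C@H:3](Br)[CH:4]=[CH:2][CH2:6][C@H:7]1Cl` holds a six-membered ring. Bromine stands on C3. The cyano group stands on C5. Chlorine stands on C7. C6 is a plain methylene end. That much is on the page for anyone.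

Now the forecaster's path, in brief. The forecaster reasoned that the cyano group pulls density out of its alkene and makes C7 the more electrophilic end. It reasoned that the bromine on C3 donates weakly through a lone pair and makes C6 the more nucleophilic end. The best contact should therefore be between C6 and C7, so that bond was expected to be the shorter one at the saddle point. The forecaster thought that C3 and C5 each carry a substituent and are the weaker electronic match, so that C3-C5 would stay longer. On the barrier, the forecaster assumed an unactivated four-carbon partner meeting a halogenated nitrile alkene without a catalyst. It reasoned that the cyano group would take something off the barrier and that the halogens would add some cost back. On the look of the saddle point, the forecaster argued that both new bonds would still be beyond their final lengths and that the four-carbon chain would be only partly flattened. From that it guessed a central transition state.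

I move on to the calculation and take one item at a time. Geometry is my entry point. The reacting atoms form a ring of six atoms at the endo saddle point. The optimised structure has a C6-C7 distance of 2.16 Å at the transition state. The forecast of 2.15 Å for C6-C7 was 0.01 Å too short, which counts as a hit. I commit to that and go to the other new bond. Across the ring I find a C3-C5 distance of 2.33 Å. On this second distance, the forecast of 2.35 Å for C3-C5 was 0.02 Å too long, which counts as a hit.

Next I need an energy, and an energy needs its convention. I fix it once: what follows is electronic energy at PBE0-D3(BJ)/def2-TZVP on geometries from B3LYP-D3(BJ)/def2-SVP in the gas phase wherever nothing else is named, with each barrier counted from the separated molecules. With that settled, the climb from the two partners to the saddle point comes out as a barrier in electronic energy above the separated molecules at PBE0-D3(BJ)/def2-TZVP//B3LYP-D3(BJ)/def2-SVP in the gas phase that comes to 15.1 kcal/mol. The blind forecast of 19.0 kcal/mol for the barrier in electronic energy above the separated molecules at PBE0-D3(BJ)/def2-TZVP//B3LYP-D3(BJ)/def2-SVP in the gas phase was 3.9 kcal/mol too high. For the far side of the step the calculation finds a reaction energy in electronic energy between the separate, relaxed molecules of the two sides at PBE0-D3(BJ)/def2-TZVP//B3LYP-D3(BJ)/def2-SVP in the gas phase that comes to -49.0 kcal/mol.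

One question is left. How far have the bonds come at the saddle point? I need a measure for that, and I state it before using it: by bond order is meant the Wiberg bond order in the IAO basis, by charge the IAO charge, at B3LYP-D3(BJ)/def2-SVP. For the pair of new bonds, the two forming bonds have made 35% of their change in bond order on average at the transition state. As to where the saddle point lies on the path, the blind forecast that the transition state would be central does not hold: the transition state is early.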